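`CC(C)(C)[C:4](C(=[OH+])[C:3](C)=[CH2:9])=[CH2:1]`

What does the barrier of this step come to in two kinds of calculation, and what do I allow for on a next step of its kind?

Start with the groups: a tert-butyl group sits on C4 and a methyl group on C3, and these two carbons are both joined to one central carbon, which carries a protonated oxygen: `CC(C)(C)[C:4](C(=[OH+])[C:3](C)=[CH2:9])=[CH2:1]>>CC(C)(C)[C:4]1=C(O)[C+:3](C)[CH2:9][CH2:1]1`. The step drawn here, read from left to right, is a Nazarov cyclisation.

Read the left side slowly. The reactant is a cation with one formal positive charge, on the oxygen, which is double-bonded to the central carbon and bears a hydrogen. That central carbon carries two alkenyl arms. In one arm, C3 is double-bonded to the methylene end C9; in the other, C4 is double-bonded to the methylene end C1. C9 and C1 carry two hydrogens each and no other group, and the substituted carbons C3 and C4 stand next to the central carbon.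

The two methylene ends are the atoms that meet: C9-C1 forms. In the same step, C9-C3 drops to a single bond and C4-C1 drops to a single bond. No bond breaks as drawn.

The product is a five-membered ring of carbon atoms, closed by C9-C1. It has a new double bond between C4, which keeps its tert-butyl group, and the carbon that now bears a hydroxy group, and the formal positive charge stands on C3, which keeps its methyl group.

Counted from the reactant at its lowest located minimum: electronic energies, gas phase, geometries from B3LYP-D3(BJ)/def2-SVP throughout. The barrier of this step: 12.5 kcal/mol at B3LYP-D3(BJ)/def2-SVP; 12.0 kcal/mol at B3LYP-D3(BJ)/def2-TZVP; the move, -0.5 kcal/mol. Over 73 steps of the class, computed alike, that change has a median of -0.4 kcal/mol; its middle eight tenths run from -1.4 kcal/mol to +0.2 kcal/mol: this step lies inside that span. Between B3LYP-D3(BJ)/def2-SVP and B3LYP-D3(BJ)/def2-TZVP the class's median move is small, -0.4 kcal/mol: on a next step of this class computed alike it is the allowance that counts: 1.0 kcal/mol around the barrier at B3LYP-D3(BJ)/def2-SVP with the median added, as in eight of ten or more of these steps. This step's own sum, 12.1 kcal/mol, misses its barrier at B3LYP-D3(BJ)/def2-TZVP by 0.1 kcal/mol: within the allowance; taken as it is, the barrier at B3LYP-D3(BJ)/def2-SVP misses that at B3LYP-D3(BJ)/def2-TZVP by 0.5 kcal/mol; this step is one of the 73 steps counted.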